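What sits on the reacting atoms, before anything moves? One partner is `COc1ccc(/[CH:2]=[S+:8]/[O-:7])cc1`: C2 carries a para-methoxyphenyl group and a hydrogen and is joined by a double bond to S8, and S8 bears O7, drawn with a positive charge on sulfur and a negative one on oxygen. The other partner is `FC(F)(F)[C:6]#[CH:1]`: C6 carries the trifluoromethyl group, C1 carries a hydrogen, and a triple bond joins them.

What has to change? New bonds must tie C2 and O7 to the two alkyne carbons, and the labels allow two ways of doing it. The substituted carbon at oxygen path runs `COc1ccc(/[CH:2]=[S+:8]/[O-:7])cc1.FC(F)(F)[C:6]#[CH:1]>>COc1ccc([C@@H:2]2[S:8][O:7][C:6](C(F)(F)F)=[CH:1]2)cc1`: C2-C1 forms and O7-C6 forms, and the trifluoromethyl group ends up on the ring carbon bound to O7. The substituted carbon at carbon path runs `COc1ccc(/[CH:2]=[S+:8]/[O-:7])cc1.FC(F)(F)[C:6]#[CH:1]>>COc1ccc([C@H:2]2[S:8][O:7][CH:1]=[C:6]2C(F)(F)F)cc1`: C2-C6 forms and O7-C1 forms, and the trifluoromethyl group ends up on the ring carbon bound to C2. On both paths the reacting atoms form a ring of five atoms at the transition state.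

What could be said from these drawings alone? The forecaster reasoned that the methoxy group would feed electron density through the aromatic ring into C2. It expected the largest lobe of the highest occupied orbital of this partner to lie on C2. The forecaster thought that the trifluoromethyl group would make the alkyne electron-poor. It expected the lowest empty orbital of the alkyne to have its larger lobe on C1. The forecaster reasoned that matching the two large lobes would favour C2-C1. The forecaster argued that the para-methoxyphenyl and trifluoromethyl groups would have to approach each other side by side on the other path, and that this would raise its transition state. The forecaster expected that the substituted carbon at oxygen path would have the lower barrier, and it guessed a figure for the gap.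

The level is ωB97M-V/def2-TZVP//B3LYP-D3(BJ)/def2-SVP in the gas phase and the energies are given in electronic energy, unless something else is named; a barrier is counted from the separated molecules. The blind forecast that the substituted carbon at oxygen path would have the lower barrier does not hold: the barrier in electronic energy above the separated molecules at ωB97M-V/def2-TZVP//B3LYP-D3(BJ)/def2-SVP in the gas phase on the substituted carbon at oxygen path, 16.6 kcal/mol, is higher than that on the substituted carbon at carbon path, 14.0 kcal/mol. As for the size of the gap, the blind forecast of 3.0 kcal/mol for the gap by which the substituted carbon at oxygen path would lie below the other, both barriers taken in electronic energy above the separated molecules at ωB97M-V/def2-TZVP//B3LYP-D3(BJ)/def2-SVP in the gas phase, came out 5.6 kcal/mol too large.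

What does the calculation make of that gap itself? The barrier in electronic energy above the separated molecules at ωB97M-V/def2-TZVP//B3LYP-D3(BJ)/def2-SVP in the gas phase of the substituted carbon at oxygen path lies 2.6 kcal/mol above that of the substituted carbon at carbon path. On this count, the substituted carbon at carbon path is favoured over the substituted carbon at oxygen path, of the paths computed.

What do the two transition states look like, then? The charges are IAO charges and the bond orders are of Wiberg's kind, in the IAO basis, at B3LYP-D3(BJ)/def2-SVP. Where on the path do they stand? The transition state is early in both paths. Do they differ in how much of the forming bonds has been made? The two paths are about the same in the mean share of their change in bond order that the two forming bonds have made, the charge on C2 and the charge on O7, all at the transition state.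

How evenly do the two forming bonds of each path share the change? The measure for that comes to a synchronicity of 0.95 at the transition state of the substituted carbon at oxygen path and a synchronicity of 0.90 at the transition state of the substituted carbon at carbon path.

Does anything show on the alkyne carbons, where the two paths swap partners? With C2-C1 and O7-C6 forming, the alkyne shows C1 with a charge of -0.21 e at the transition state of the substituted carbon at oxygen path and C6 with a charge of -0.02 e. With C2-C6 and O7-C1 forming, the alkyne shows C6 with a charge of -0.18 e at the transition state of the substituted carbon at carbon path and C1 with a charge of -0.06 e.

What of the two rings that each path ends in? The reaction energy in electronic energy between the separate, relaxed molecules of the two sides at ωB97M-V/def2-TZVP//B3LYP-D3(BJ)/def2-SVP in the gas phase on the substituted carbon at oxygen path, -55.6 kcal/mol, is higher than that on the substituted carbon at carbon path, -58.9 kcal/mol.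

One question is left: how far does all this hang on the level of theory? The barrier in electronic energy above the separated molecules at B3LYP-D3(BJ)/def2-SVP in the gas phase on the substituted carbon at carbon path, 3.9 kcal/mol, is lower than that on the substituted carbon at oxygen path, 7.8 kcal/mol.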